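`CC(C)(C)/[C:9]([CH3:4])=[CH:1]/[CH:5]=[O:3]`

A: Two bonds have to change: H4-O3 has to be made and H4-C4 has to be broken, as drawn in `CC(C)(C)/[C:9]([CH3:4])=[CH:1]/[CH:5]=[O:3]>>CC(C)(C)[C:9](=[CH2:4])/[CH:1]=[CH:5]\[OH:3]`.

B: Where does H4 sit in the reactant, and what carries O3?

A: H4 is one of the three hydrogens of the methyl carbon C4, which is bonded to C9. C9 also bears the tert-butyl group and is double-bonded to C1. C1 is joined to C5, the aldehyde carbon, and C5 is double-bonded to O3.

B: Which atoms lie between the carbon that gives up H4 and the oxygen that takes it?

A: C9, C1 and C5. The chain runs C4, C9, C1, C5, O3: five atoms.

B: And in the drawn product?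

A: O3 carries the former H4 as a hydroxyl group, and C4 is a methylene end on C9 with two hydrogens. The tert-butyl group is drawn alike on both sides, and C1 and C5 each keep their one hydrogen.

B: What does that ask of the skeleton between C4 and O3?

A: C4-C9 rises to a double bond, C9-C1 drops to a single bond, C1-C5 rises to a double bond, and C5-O3 drops to a single bond.

A: As drawn, from left to right, this step is a [1,5] sigmatropic shift of hydrogen from a methyl group, cis to the carbonyl group, to the oxygen of an enone or enal, giving a dienol.

B: Then let us follow the path. On what footing do the energies and bond orders stand?

A: Energies are given in electronic energy at B3LYP-D3(BJ)/def2-SVP in the gas phase, unless something else is named, and a barrier is counted from the minimum at the reactant end of the path. Bond orders are Wiberg bond orders in the IAO basis.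

B: Start with H4, between C4 and O3.

A: In the calculation, at 6% of the stretch of the path in which the bonds change the electronic energy at B3LYP-D3(BJ)/def2-SVP in the gas phase is 9.6 kcal/mol above the minimum at the reactant end of the path, with H4-O3 at 1.80 Å (bond order 0.05), H4-C4 at 1.10 Å (0.87).

B: Where does the transition state lie?

A: 44% of the stretch of the path in which the bonds change lies before the transition state. Judged by how far the bond changes have come at the transition state, 54% on average (under 40% early, over 60% late), the transition state is central; the per cent of the stretch says where it lies on the way, which is another measure. Along the path the bonds change in one stage.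

B: How high is it?

A: The calculation has a 27.2 kcal/mol barrier at B3LYP-D3(BJ)/def2-SVP in the gas phase, in electronic energy, above the minimum at the reactant end of the path. Beside it stands a 29.8 kcal/mol barrier at ωB97M-V/def2-TZVP//B3LYP-D3(BJ)/def2-SVP in the gas phase, in electronic energy, above the minimum at the reactant end of the path.

B: Then H4-O3 and H4-C4 once more, on the way down.

A: At 74% of the stretch of the path in which the bonds change the electronic energy at B3LYP-D3(BJ)/def2-SVP in the gas phase is 18.7 kcal/mol above the minimum at the reactant end of the path, with H4-O3 at 0.99 Å (bond order 0.73), H4-C4 at 1.75 Å (0.11). From the point at 74% of that stretch the energy has 8.5 kcal/mol yet to fall to the minimum at the product end of the path. The step carries a reaction energy of 10.2 kcal/mol at B3LYP-D3(BJ)/def2-SVP in the gas phase, in electronic energy, between the minima at the two ends of the path.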